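`CS(=O)(=O)c1ccc(-c2c(Cl)n[c:8]([Cl:2])n2-c2ccc(F)cc2F)cc1.Fc1cc[c:1]([O-:6])cc1`

The forecaster thought of C8 at once on seeing `CS(=O)(=O)c1ccc(-c2c(Cl)n[c:8]([Cl:2])n2-c2ccc(F)cc2F)cc1.Fc1cc[c:1]([O-:6])cc1>>CS(=O)(=O)c1ccc(-c2c(Cl)n[c:8]([O:6][c:1]3ccc(F)cc3)n2-c2ccc(F)cc2F)cc1.[Cl-:2]`. It reasoned that both nitrogens beside that carbon should pull electron density from it. The reaction is an attack of an anionic nucleophile on an aromatic carbon that bears a halogen. As drawn, O6 forms a new bond to C8 and the C8-Cl2 bond breaks, which frees chloride. The substrate is built on a five-membered ring with two nitrogens and two chlorines. A difluorophenyl group sits on one ring nitrogen, and a phenyl ring bearing a methyl sulfone sits on the next ring carbon. The 4-fluorophenoxide brings the negative charge, on O6.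

The forecaster reasoned that the groups around the ring would make it more electron poor. It still expected a five-membered ring to hold extra charge poorly. It judged that any addition intermediate should be shallow or absent. With chloride as a good leaving group, a single concerted transition state was expected.

The forecaster then turned to the height of the barrier. It thought of phenoxide as a delocalised and fairly weak nucleophile. It expected the two partners to be well bound to each other at the outset of the reaction, and it expected part of that binding to be given up at the transition state. Disturbing the ring should add a further cost.

For the lengths, the forecaster concluded that a weak nucleophile and a ring poor at holding charge would call for fairly advanced oxygen attack at the transition state. It also expected the bond to chlorine to be stretched there, since chloride departure should assist the attack.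

Now the calculation. Geometries and energies come from OrbMol v2, a neural network potential. Read electronic energy, gas phase, counted from the complex of the two partners, unless said otherwise. A chemist sizing up this step wants its energy balance next. For the step as a whole, the calculation reports a -16.5 kcal/mol reaction energy, between the minima at the two ends of the path, where the products lie together as one complex. The reactants face a 14.9 kcal/mol barrier. The blind forecast of 18.0 kcal/mol for the barrier came out 3.1 kcal/mol too high. Only one starting conformer was followed.

Bonds come next. Bond orders (Wiberg) and charges are from GFN2-xTB. Three bonds deserve a look: the two drawn as changing, and the one joining O6 to its own ring. They stand as C8-O6 with a bond order of 0.44 at the transition state, C1-O6 with a bond order of 1.18 and C8-Cl2 with a bond order of 0.93. The 4-fluorophenoxide has given up charge at the transition state, and the substrate has taken up charge at the transition state.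

Distances are the last thing to check, and the oxygen side comes up here. The optimised structure has a C8-O6 distance of 1.84 Å at the transition state. The forecast of 1.85 Å for C8-O6 came out 0.01 Å too long. Beside it stands a C8-O6 distance of 1.33 Å at the product end of the path. The chlorine side sets a C8-Cl2 distance of 1.70 Å at the reactant end of the path beside a C8-Cl2 distance of 1.76 Å at the transition state. The forecast of 2.12 Å for C8-Cl2 came out 0.36 Å too long. The potential learned to reproduce ωB97M-V/def2-TZVPD energies and forces. The energy of the saddle point was lowered by three tenths of a kcal/mol, a correction fitted to DFT on steps of this kind.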